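In the reactant `C[C:2](=[CH2:8])[O:4][CH2:6]/[CH:3]=[CH:1]/Oc1ccccc1` a methyl group sits on C2 and a phenoxy group sits on C1. C2 also carries the methylene end C8 through a double bond and O4 through a single bond. O4 is joined to C6, C6 is joined to C3, and C3 is double-bonded to C1. The reaction as drawn is `C[C:2](=[CH2:8])[O:4][CH2:6]/[CH:3]=[CH:1]/Oc1ccccc1>>C[C:2]([CH2:8][C@H:1](Oc1ccccc1)[CH:3]=[CH2:6])=[O:4]`.

The step drawn here, read from left to right, is a Claisen-type [3,3]-sigmatropic rearrangement of an allyl vinyl or allyl aryl ether, sulfide or amine.

C8-C1 forms and O4-C6 breaks. C2-O4 rises to a double bond and C6-C3 rises to a double bond, while C8-C2 drops to a single bond and C3-C1 drops to a single bond. The six atoms C8, C2, O4, C6, C3 and C1 form the ring of the transition state, in a boat shape.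

From these structures the forecaster reasoned that both bond changes would pass through a single pericyclic transition state with no intermediate. The boat should carry a penalty over the chair alternative. The methyl group on C2 should lower the barrier somewhat. The phenoxy group on C1 should stabilise positive charge on the allyl fragment. The forecaster reasoned that this group would stabilise a loosened allyl fragment, so that the cleavage of O4-C6 should run ahead of the formation of C8-C1. The forecaster judged that the gain from carbonyl formation would be partly offset by the loss of the conjugated enol ether, and that the transition state should be central.

For the path, the setting, unless another is named: electronic energy, B3LYP-D3(BJ)/def2-SVP, the gas phase, with a barrier measured from the minimum at the reactant end of the path. Throughout, the bond orders are of Wiberg's kind, in the IAO basis and the charges are IAO charges. The bonds to watch along the path are C8-C1 and O4-C6. 26% into the stretch of the path in which the bonds change, the electronic energy at B3LYP-D3(BJ)/def2-SVP in the gas phase stands at 25.4 kcal/mol above the minimum at the reactant end of the path; C8-C1 is 2.59 Å long (bond order 0.14), O4-C6 is 1.84 Å long (0.55).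

Where does the transition state lie? The transition state is reached at 40% of the stretch of the path in which the bonds change. How high does it stand? The calculation gives a barrier that comes to 33.7 kcal/mol in electronic energy above the minimum at the reactant end of the path at ωB97M-V/def2-TZVP//B3LYP-D3(BJ)/def2-SVP in the gas phase, set beside a barrier that comes to 27.4 kcal/mol in electronic energy above the minimum at the reactant end of the path at B3LYP-D3(BJ)/def2-SVP in the gas phase. The blind forecast of 34.0 kcal/mol for the barrier in electronic energy above the minimum at the reactant end of the path at B3LYP-D3(BJ)/def2-SVP in the gas phase came out 6.6 kcal/mol too high.

Do C8-C1 and O4-C6 change together, or one after the other? The blind forecast that O4-C6 would change before C8-C1 along the path holds: along the path C8-C1 lags behind O4-C6. As for the course of the bond changes, the forecast that the path would run in one stage holds: along the path the bonds change in one stage. How far have these two bonds changed at the transition state? The blind forecast that the transition state would be central holds: the two forming and breaking bonds have made 45% of their change in bond order at the transition state, on average: by that measure (under 40% early, over 60% late) it is central; where it lies on the way, in per cent of the stretch, is another measure.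

Beyond the transition state, C8-C1 and O4-C6 are again the bonds to read. 75% into the stretch of the path in which the bonds change, the electronic energy at B3LYP-D3(BJ)/def2-SVP in the gas phase stands at 15.6 kcal/mol above the minimum at the reactant end of the path; C8-C1 is 2.02 Å long (bond order 0.69), O4-C6 is 2.37 Å long (0.07). From the point at 75% of that stretch the energy has 32.3 kcal/mol yet to fall to the minimum at the product end of the path. The step has a reaction energy of -16.7 kcal/mol in electronic energy between the minima at the two ends of the path at B3LYP-D3(BJ)/def2-SVP in the gas phase.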